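What sits on the reacting atoms here? On one side you have a methyl group and a trifluoromethyl group, one at each end of a carbon-carbon triple bond; on the other you have an aryl ring on the end nitrogen of an azide. Here is the whole reaction as drawn, with its labels: `Fc1ccc([N:2]=[N+:3]=[N-:6])cc1.C[C:1]#[C:5]C(F)(F)F>>C[c:1]1[n:2](-c2ccc(F)cc2)[n:3][n:6][c:5]1C(F)(F)F`. As drawn, from left to right, this step is a 1,3-dipolar cycloaddition of an azide to an alkyne.

Read the labels with me. The azide is a chain of three nitrogens on a benzene ring, and a fluorine stands para to that chain. N2 is the nitrogen bonded to the ring, N3 in the middle bears the formal plus charge, and N6 at the free end bears the formal minus charge. The alkyne has two different ends: C1 bears the methyl group, and C5 bears the trifluoromethyl group. Which bonds must form? There are two, N2-C1 and N6-C5. Notice how the partners are paired in this drawing: the nitrogen with the aryl ring meets the carbon with the methyl group, and the free end of the azide meets the carbon with the trifluoromethyl group. What is new in the product? You now see a five-membered ring of three nitrogens and two carbons, and the formal charges of the azide are gone. C1-C5, drawn triple in the alkyne, is now a bond of that ring.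

Both barriers are electronic energies in the gas phase, counted from the separated molecules, on geometries from B3LYP-D3(BJ)/def2-SVP. From B3LYP/def2-SVP to B3LYP-D3(BJ)/def2-SVP this step's barrier goes from 20.3 kcal/mol to 13.3 kcal/mol: by -7.0 kcal/mol. For that change the class's median is -6.8 kcal/mol over 170 steps computed alike; eight of ten lie between -8.0 kcal/mol and -5.3 kcal/mol; this step lies inside that span. An estimate for a next step of the class computed alike: its barrier at B3LYP/def2-SVP and the class's median on top, 1.5 kcal/mol either way, for the barrier at B3LYP-D3(BJ)/def2-SVP; eight of ten or more of the counted steps bear that out. Taken as it is, this step's barrier at B3LYP/def2-SVP misses the one at B3LYP-D3(BJ)/def2-SVP by 7.0 kcal/mol; the sum with the median, 13.5 kcal/mol, is 0.2 kcal/mol off, within the allowance. The 170 steps counted include this step.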